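`C/[C:1](=[NH+:6]/[CH2-:2])[CH2:3][C:5](=O)O`

C2-C5 and C5-C3 are the bonds to make and break in `C/[C:1](=[NH+:6]/[CH2-:2])[CH2:3][C:5](=O)O>>C[C:1]([NH:6][CH2:2][C:5](=O)O)=[CH2:3]`. The steps of one class all share one pattern of changing bonds between the same elements; in this step a carbon-carbon bond forms, a carbon-carbon bond breaks, a carbon-carbon single bond becomes a double bond and a carbon-nitrogen double bond becomes a single bond; the members are steps that start from one molecule, taken from a public data set and computed anew. Of a structure only the changing bonds, and which of them have an atom in common, decide on membership; 9 non-hydrogen atoms is the largest member's size.

The reactant is one open-chain molecule with two formal charges on neighbouring atoms: N6 carries the plus charge and one hydrogen, and C2, a methylene end bonded to N6, carries the minus charge. N6 is doubly bonded to C1. C1 bears a methyl group and C3, a methylene carbon. C3 is bonded to C5, the carbon of a carboxylic acid group, with its carbonyl oxygen and hydroxyl group. Read along the chain, the atoms run C2, N6, C1, C3, C5, with C2 and C5 at the two ends. C2-C5 forms and C5-C3 breaks, which puts the carboxylic acid group on C2. C1-C3 rises to a double bond. The product is neutral: C2 is now a methylene between N6 and the carboxylic acid group, C3 is a terminal methylene doubly bonded to C1, and N6, bearing one hydrogen, is singly bonded to C1.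

In this class one molecule passes through the saddle point; its barriers here are measured from the minimum at the reactant end of the path, at B3LYP-D3(BJ)/def2-SVP, gas phase, on that level's own geometries and harmonic frequencies. Zero-point energy is what a molecule's vibrations keep at absolute zero; a barrier takes in its change from starting point to saddle point. With zero-point energy the barrier of this step reads 14.4 kcal/mol, in electronic energy 15.0 kcal/mol: they differ by the correction, -0.6 kcal/mol. Four in five of 35 counted steps of the class show a correction from -2.3 kcal/mol to -0.6 kcal/mol, median -2.0 kcal/mol; this step's correction lies at the upper end of that range. To estimate a further step of this class, take 2.0 kcal/mol off its electronic barrier and expect to be within 1.4 kcal/mol, as for at least four in five counted steps. On this step the rule predicts 13.0 kcal/mol, the calculation finds 14.4 kcal/mol, 1.4 kcal/mol away, inside the margin.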